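`C[CH:8]=[N+:7]=[N-:6].C[C:5]#[C:2]c1ccco1`

How high is the barrier of this reaction, and what exactly do I mean when I say "the barrier"?

Start with the ring of five atoms in which the bonds change, C8, N7, N6, C5 and C2, and with the reaction as drawn: `C[CH:8]=[N+:7]=[N-:6].C[C:5]#[C:2]c1ccco1>>C[C@H:8]1[N:7]=[N:6][C:5](C)=[C:2]1c1ccco1`. The step drawn here, read from left to right, is a 1,3-dipolar cycloaddition of a diazo compound to an alkyne. In the diazo compound, C8 carries a methyl group and is joined to N7, and N7 is joined to N6. In the alkyne, C5 carries a methyl group, C2 carries the furan ring, and C5 and C2 share a triple bond. Two bonds form: C8-C2 closes one side of the ring and N6-C5 closes the other. C8-N7 drops to a single bond, and C5-C2 drops to a double bond.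

So you have one saddle point on the path from the two partners to the ring. How high does it stand? In which kind of energy do you state its height? From which starting point do you count it? You will meet several numbers for this one saddle point, and each is correct once you say what it counts.

Unless the sentence names something else, read every energy as electronic energy at ωB97M-V/def2-TZVP on geometries from B3LYP-D3(BJ)/def2-SVP in the gas phase and every barrier as measured from the separated molecules. Bare electronic energy is the place to begin, and the calculation gives the step a barrier of 13.4 kcal/mol above the separated molecules, in electronic energy at ωB97M-V/def2-TZVP//B3LYP-D3(BJ)/def2-SVP in the gas phase.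

Now add the terms one at a time. Zero-point energy is the vibrational energy that a molecule keeps even in its lowest vibrational state. With that term included, the computed step has a barrier of 14.7 kcal/mol above the separated molecules, in electronic energy with zero-point energy at ωB97M-V/def2-TZVP//B3LYP-D3(BJ)/def2-SVP in the gas phase. Enthalpy is the next kind, and there the step shows a barrier of 14.0 kcal/mol above the separated molecules, in enthalpy at ωB97M-V/def2-TZVP//B3LYP-D3(BJ)/def2-SVP in the gas phase. Free energy comes next, with a barrier of 28.4 kcal/mol above the separated molecules, in free energy (harmonic, 1 atm) at ωB97M-V/def2-TZVP//B3LYP-D3(BJ)/def2-SVP in the gas phase. The treatment of the low modes is the next choice, and it brings a barrier of 28.2 kcal/mol above the separated molecules, in free energy (low modes after Grimme, 1 atm) at ωB97M-V/def2-TZVP//B3LYP-D3(BJ)/def2-SVP in the gas phase. Then comes the standard state. Kept harmonic, the free energy shows a barrier of 26.5 kcal/mol above the separated molecules, in free energy (harmonic, 1 M) at ωB97M-V/def2-TZVP//B3LYP-D3(BJ)/def2-SVP in the gas phase. Paired with the Grimme treatment, that standard state brings a barrier of 26.3 kcal/mol above the separated molecules, in free energy (low modes after Grimme, 1 M) at ωB97M-V/def2-TZVP//B3LYP-D3(BJ)/def2-SVP in the gas phase.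

Now the starting point. Every barrier so far has the separated molecules as its zero. The two partners also form a complex at the reactant end of the path, and that minimum is a zero of its own. Counted from it, the step has a barrier of 18.1 kcal/mol above the complex of the two partners, in electronic energy at ωB97M-V/def2-TZVP//B3LYP-D3(BJ)/def2-SVP in the gas phase. The same zero in free energy brings a barrier of 20.4 kcal/mol above the complex of the two partners, in free energy (low modes after Grimme, 1 M) at ωB97M-V/def2-TZVP//B3LYP-D3(BJ)/def2-SVP in the gas phase. How far apart do the two zeros lie? Counted from the complex of the two partners the barrier in electronic energy at B3LYP-D3(BJ)/def2-SVP in the gas phase is 6.4 kcal/mol higher than counted from the separated molecules. Keep basis-set superposition in mind: with a double-zeta basis, partners that sit close use each other's basis functions, so the complex and the saddle point both come out a few kcal/mol too low relative to the separated molecules.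

Where does the step lead, once the ring has closed? The step has a -52.1 kcal/mol reaction energy between the minima at the two ends of the path, in electronic energy at B3LYP-D3(BJ)/def2-SVP in the gas phase. The step also shows a -56.2 kcal/mol reaction energy between the minima at the two ends of the path, in electronic energy at ωB97M-V/def2-TZVP//B3LYP-D3(BJ)/def2-SVP in the gas phase.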